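`N#CC[N:8]=[N+:4]=[N-:1].COC(=O)C[C:3]#[CH:5]>>COC(=O)C[c:3]1[n:1][n:4][n:8](CC#N)[cH:5]1`

`N#CC[N:8]=[N+:4]=[N-:1].c1cc([C:3]#[CH:5])ccn1>>N#CC[n:8]1[n:4][n:1][c:3](-c2ccncc2)[cH:5]1`

The pair shown is made of two reactions of a single class: each time, from left to right as drawn, a 1,3-dipolar cycloaddition of an azide to an alkyne.

One change separates the two: the group on C3 is (methoxycarbonyl)methyl in the (methoxycarbonyl)methyl member and 4-pyridyl in the 4-pyridyl member. Left-hand side, each time: two molecules. One is the azide, a chain N8, N4, N1 with a cyanomethyl group on N8. The other is a terminal alkyne, C3 triply bonded to C5, with a hydrogen on C5 and the varied group on C3. Right-hand side, each time: one molecule, built around a five-membered ring of three nitrogens and two carbons. The drawn product has two bonds that the left-hand side lacks, N8-C5 and N1-C3, and these close the ring. No bond is gone: the triple bond C5-C3 is drawn as a ring bond on the right, and N4-N1 stands in the ring too. The varied group sits directly on C3, an atom that takes a new bond: on an alkyne carbon at the left, on a ring carbon at the right. In the (methoxycarbonyl)methyl member a methylene carbon is attached to C3, and that methylene carries the ester group. In the 4-pyridyl member the attached atom is the ring carbon opposite the pyridine nitrogen.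

Structures are not part of the comparison: reactants and products are those optimised at B3LYP-D3(BJ)/def2-SVP for both levels; for both members the reaction energy is taken between the separate, relaxed molecules of the two sides, right-hand side less left-hand side; lower means more negative or less positive, and a lower member is named only where the two differ by more than 1.0 kcal/mol; what is compared throughout is the electronic reaction energy in the gas phase.

For the reaction energy at B3LYP/def2-SVP the calculation returns -72.1 kcal/mol for the (methoxycarbonyl)methyl member and -69.5 kcal/mol for the 4-pyridyl member, so that the (methoxycarbonyl)methyl member lies 2.6 kcal/mol lower.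

At B3LYP-D3(BJ)/def2-SVP, -77.5 kcal/mol is computed as the reaction energy of the (methoxycarbonyl)methyl member, -75.1 kcal/mol as that of the 4-pyridyl member; the difference comes to 2.4 kcal/mol, and the lower value belongs to the (methoxycarbonyl)methyl member.

Run the 4-pyridyl member's reaction forwards and the (methoxycarbonyl)methyl member's backwards, on paper: the energy of that exchange is the 4-pyridyl member's reaction energy less the (methoxycarbonyl)methyl member's.

On going from B3LYP/def2-SVP to B3LYP-D3(BJ)/def2-SVP the reaction energy of the (methoxycarbonyl)methyl member shifts by -5.4 kcal/mol, the one of the 4-pyridyl member by -5.6 kcal/mol; that takes the difference from +2.6 kcal/mol to +2.4 kcal/mol: a change of 0.2 kcal/mol.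

The count for this class covers 697 pairs built from 504 reactions: signs aside, the median is 6.4 kcal/mol for a reaction energy's shift and 0.5 kcal/mol for a difference's change, and 1.0 kcal/mol bounds the change in eight pairs out of ten; a lower member can be named at B3LYP/def2-SVP in 446 pairs: at B3LYP-D3(BJ)/def2-SVP the same member is lower in 388, the other in 4, and the call is too close in 54; this pair is one of the pairs counted for the class.

For one more pair from the class, take the difference at B3LYP-D3(BJ)/def2-SVP to be its value at B3LYP/def2-SVP: within 1.0 kcal/mol of that value eight times out of ten; the ranking is kept in 388 of 446 ranked pairs; for a single reaction energy the median shift is 6.4 kcal/mol: at least twice a difference's 0.5 kcal/mol; whether either level is right in itself, these counts do not say.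

In this pair the difference changes by 0.2 kcal/mol, within the rule's 1.0 kcal/mol; at B3LYP/def2-SVP as at B3LYP-D3(BJ)/def2-SVP, the lower reaction energy belongs to the (methoxycarbonyl)methyl member.

How often such an estimate holds was counted on some computed cases of the class; for further cases it may hold less often.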